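`c1c(cc([c:2](c1)[NH:1][C:4](=[O:6])[c:5]1nnn(c1N)-c1cccc(C(F)(F)F)c1)[O:3]C)OC`

Beside the bond C4-N1 sit, on the carbon side, the carbonyl oxygen O6 and a triazole ring attached through C5, and on the nitrogen side the hydrogen H1 and a benzene ring attached through C2. The molecule is `c1c(cc([c:2](c1)[NH:1][C:4](=[O:6])[c:5]1nnn(c1N)-c1cccc(C(F)(F)F)c1)[O:3]C)OC`. The motion is a rotation around the bond from carbon to nitrogen in an N-aryl amide. The benzene ring carries a methoxy group on the carbon next to C2, with O3 as its oxygen, and another methoxy group further round the ring. The triazole ring carries an amino group on the carbon next to C5 and, on a ring nitrogen, a benzene ring bearing a trifluoromethyl group. The structures and energies are those of a neural network potential, OrbMol v2. The drawing leaves several matters open. Which atom holds the side of O6 at each stage of the turn? Does N1 keep its shape at the saddle point, or does it fold? Does the bond C4-N1 stretch there, and do the neighbouring bonds at C4 respond? Does the methoxy oxygen O3 come within reach of H1? Does the benzene ring stay still during the motion? What does the passage cost, and where does the end lie relative to the start?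

The side of O6 is held by C2 before the turn and by H1 after the turn. The torsion angles give the course of the turn. Before the turn the torsion angle O6-C4-N1-H1 is about 175°, at the transition state 65°, after the turn about 5°. At the transition state the torsion O6-C4-N1-C2 comes to -61°; it is about 10° before the turn and about 170° after the turn. At the transition state C2 and H1 straddle the carbonyl plane and lean toward O6. The bonds at the moving part and the geometry at nitrogen come next. At the transition state C4-N1 stands at 1.43 Å; it is 1.36 Å before the turn and 1.36 Å after the turn. The sum of the three bond angles at N1 is 358° before the turn, about 335° at the transition state and 359° after the turn. C4-C5 comes to 1.45 Å at the transition state, against 1.47 Å before the turn and 1.47 Å after the turn. C4-O6 is 1.23 Å before the turn, 1.22 Å at the saddle and 1.23 Å after the turn. The methoxy side of the benzene ring enters as well. The contact H1···O3 is 3.1 Å before the turn, 2.2 Å in the transition structure and 3.2 Å after the turn. A turn about C2-N1 comes with the motion.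

The potential aims to copy ωB97M-V with def2-TZVPD. The energies complete the account. The measure is gas-phase electronic energy, from the starting form. The starting form meets a barrier of 17.0 kcal/mol. A single starting conformer underlies the barrier. The end form faces a return barrier of 14.4 kcal/mol. The end lies 2.6 kcal/mol above the start. Just one of the two paths over the top was computed.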